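The problem as it is set: in the reaction `C=[C:1]([C:6](N)=[O:3])[C:7](=C)C>>C=[C:1]=[C:6](N)[O:3][C:7](=C)C` an isopropenyl group changes its place within one molecule. How high is the barrier, and how do the breaking bond and the forming bond compare at the transition state? Unless something else is named, an energy here is an electronic energy at B3LYP-D3/TZVP in the gas phase, and a barrier is counted from the reactant as the data set optimised it on its own. The energies are the RGD1 data set's own, at B3LYP-D3/TZVP; the set assigned the saddle point to this reaction with a trained classifier and reports no path followed from it at a DFT level; bond orders and charges are ours, at B3LYP-D3(BJ)/def2-SVP on the data set's geometries.

Which bonds change? In the reactant `C=[C:7](C)[C:1](=C)[C:6](N)=[O:3]`, C7 is the substituted carbon of the isopropenyl group and is bonded to C1. C1 also carries a terminal methylene group and the amide carbon C6, which bears the amino group and the oxygen O3. In the product `C=[C:1]=[C:6](N)[O:3][C:7](=C)C`, C7 is bonded to O3. So C1-C7 breaks and C7-O3 forms. As drawn, C6-O3 drops to a single bond, and C6-C1 rises to a double bond, which makes C1 the middle carbon of an allene.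

What kind of transition state does this call for? C1, C6, O3 and C7 are the reacting atoms, and they close a ring of four atoms at the saddle point. C7 must hold on to both C1 and O3 in that one picture.

How high should the barrier be? The forecaster reasoned that a strong carbon-carbon bond has to be given up and that the conjugation of the amide is lost with it. It reasoned that the four-membered arrangement forces poor orbital overlap, so the barrier should stand above that of ordinary pericyclic rearrangements. The forecaster thought that the pi system of C7 could bridge the two ends and that the methyl group might help a partly positive migrating carbon.

For this case the calculation gives a barrier of 91.2 kcal/mol in electronic energy at B3LYP-D3/TZVP in the gas phase (above the reactant as the data set optimised it on its own). On the height of the barrier, the blind forecast of 58.0 kcal/mol for the barrier in electronic energy at B3LYP-D3/TZVP in the gas phase (above the reactant as the data set optimised it on its own) came out 33.2 kcal/mol too low.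

Where does the product lie? The calculation gives a reaction energy of 48.3 kcal/mol in electronic energy at B3LYP-D3/TZVP in the gas phase (between the molecules of the two sides, each as the data set optimised it on its own). For the way back it gives a reverse barrier of 42.9 kcal/mol in electronic energy at B3LYP-D3/TZVP in the gas phase (above the product as the data set optimised it on its own).

Where does C7 sit between its two partners? The forecaster expected C7 to stand roughly equally distant from C1 and O3. It reasoned that the distance to oxygen should be the somewhat shorter one, because oxygen is the smaller atom.

The geometry of the saddle point shows 1.74 Å for C7-O3 and 2.09 Å for C1-C7 at the transition state. On the forming bond, the forecast of 2.02 Å for C7-O3 came out 0.28 Å too long. On the breaking bond, the forecast of 2.15 Å for C1-C7 came out 0.06 Å too long, which counts as a hit.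

How far has each bond come? Here bond orders are Wiberg bond orders in the IAO basis and charges are IAO charges, at B3LYP-D3(BJ)/def2-SVP on the data set's geometries. The saddle point has C7-O3 with a bond order of 0.55 at the transition state and C1-C7 with a bond order of 0.44. On the share of each: C7-O3 stands at 56% of its change in bond order, and C1-C7 stands at 57% of its change in bond order. The two bonds of the amide part show C6-C1 with a bond order of 1.17 and C6-O3 with a bond order of 1.33.

What does the migrating carbon carry? The calculation finds a charge of 0.21 e on C7, beside a charge of -0.24 e on C1 and a charge of -0.37 e on O3.

In short: a barrier of 91.2 kcal/mol in electronic energy at B3LYP-D3/TZVP in the gas phase (above the reactant as the data set optimised it on its own); C1-C7 and C7-O3 equally far along at the transition state.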